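What sits on the reacting atoms? The reactant `C[C@@H](O)[C@H](O)OO`, with labels `C[C@@H:1]([OH:7])[C@H:6](O)[O:4]O`, has two neighbouring carbons, C1 and C6. C1 bears a methyl group and the hydroxyl oxygen O7. C6 bears a hydroxyl group that takes no part and the oxygen O4, which belongs to a hydroperoxy group.

Which bonds have to change? In the product `C[C@H:1]([O:4]O)[CH:6](O)[OH:7]` the two oxygen groups have changed places. C6-O7 forms and C1-O4 forms. C6-O4 breaks and C1-O7 breaks. The four reacting atoms C1, O4, C6 and O7 make up a ring of four atoms at the saddle point, and no other molecule takes part.

What would one expect from the structures alone? The forecaster reasoned that the spectator hydroxyl on C6 would ease the electron deficiency arising there when O4 departs. It reasoned that the hydroperoxy group should be the readier of the two to leave, since its second oxygen would draw density from O4. The forecaster thought that C1 would have only its methyl group and O7 for support. The breaking of C6-O4 was therefore expected to be further along than the forming of C1-O4. On distances, the forecaster pictured O4 bridging both carbons and expected C1-O4 to be the longer of its two contacts. For the barrier, the forecaster argued that giving up two good bonds for bridged ones would be costly, and that the help at C6 would trim the cost.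

How long are the four bonds at the saddle point? The calculation gives lengths of 1.97 Å for C6-O7 and 2.06 Å for C1-O4 and 2.06 Å for C6-O4 and 1.96 Å for C1-O7 at the transition state. For the two contacts of O4, C1-O4 at the transition state, 2.06 Å, and C6-O4, 2.06 Å, are about the same. On the forming contact: the blind forecast of 2.15 Å for C1-O4 at the transition state is 0.09 Å longer than the calculated value and counts as a hit. On the breaking contact: the forecast of 2.02 Å for C6-O4 is 0.04 Å shorter than the calculated value and counts as a hit.

How far has each bond come? A word on the scheme belongs here: charges are IAO charges and bond orders are Wiberg bond orders in the IAO basis, at B3LYP-D3(BJ)/def2-SVP on the data set's geometries. For the two forming bonds, C6-O7 stands at 34% of its change in bond order at the transition state, and C1-O4 stands at 34% of its change in bond order. For the two breaking bonds, C6-O4 stands at 76% of its change in bond order, and C1-O7 stands at 62% of its change in bond order. On the two bonds of O4: the blind forecast that C6-O4 would be further along than C1-O4 at the transition state holds: C6-O4 is further along than C1-O4 at the transition state. The calculation also gives a synchronicity of 0.78 at the transition state.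

Where does the saddle point stand between the two sides? Over all four bonds, on average the four forming and breaking bonds stand at 52% of their change in bond order at the transition state, and this is a central transition state.

Where does the charge sit in the ring? On the carbons the calculation gives 0.30 e on C6 at the transition state and 0.11 e on C1. The oxygens carry -0.41 e on O4 and -0.67 e on O7.

How high is the barrier? The convention comes before the number: barriers are counted from the reactant as the data set optimised it on its own; unless something else is named they are given in electronic energy, in the gas phase, at B3LYP-D3/TZVP. The RGD1 data set reports no path followed from this saddle point at a DFT level; it assigned the saddle point to this reaction with a trained classifier; the energies, at B3LYP-D3/TZVP, are the set's own, and the bond orders and charges are ours, at B3LYP-D3(BJ)/def2-SVP on the set's geometries. The calculation gives a barrier in electronic energy at B3LYP-D3/TZVP in the gas phase (above the reactant as the data set optimised it on its own) that comes to 73.8 kcal/mol. On this height: the blind forecast of 47.0 kcal/mol for the barrier in electronic energy at B3LYP-D3/TZVP in the gas phase (above the reactant as the data set optimised it on its own) lies 26.8 kcal/mol under the calculated value.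

How do the two sides compare? The calculation gives a -2.8 kcal/mol reaction energy in electronic energy at B3LYP-D3/TZVP in the gas phase (between the molecules of the two sides, each as the data set optimised it on its own). For the way back it gives a reverse barrier in electronic energy at B3LYP-D3/TZVP in the gas phase (above the product as the data set optimised it on its own) that comes to 76.5 kcal/mol.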